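Start at the reactant end, with every bond as drawn. One partner is `[BH3-][NH3+]`, labelled `[BH3-:4][NH3+:1]`. It has a boron carrying a formal negative charge and a nitrogen carrying a formal positive charge, joined directly, and each holds hydrogens. The other partner is the imine `C/C=N/C`, labelled `C/[CH:2]=[N:9]/C`, with a carbon-nitrogen double bond between C2 and N9 and a methyl group on each end.

The products are `[BH2:4][NH2:1]` and the amine `C[CH2:2][NH:9]C`. Reading across the equation, two hydrogens move from one molecule to the other. H1 sits on N1 and ends up on N9: H1-N1 breaks and H1-N9 forms. H4 sits on B4 and ends up on C2: B4-H4 breaks and H4-C2 forms. In the amine, C2-N9 drops to a single bond. The whole change is written as `[BH3-:4][NH3+:1].C/[CH:2]=[N:9]/C>>[BH2:4][NH2:1].C[CH2:2][NH:9]C`.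

That leaves several open questions for a chemist who wants to know what this transfer looks like. Is there one stage or is there a stop on the way? Where along the path does the top of the hill lie? How does each hydrogen stand between its old and its new partner at the top? And how high is the hill?

Two conventions are needed for the walk. For the energies, energies are given in electronic energy at B3LYP-D3(BJ)/def2-SVP in the gas phase, unless something else is named, and a barrier is counted from the complex of the two partners. For the bonds, by bond order is meant the Wiberg bond order in the IAO basis.

On the overall form of the route, the path has a single stage.

Now walk along it. The thing to watch at the next stop is the position of each hydrogen between the atom it leaves and the atom it goes to. 25% into the stretch of the path in which the bonds change, the electronic energy at B3LYP-D3(BJ)/def2-SVP in the gas phase stands at 14.5 kcal/mol above the complex of the two partners; H1-N9 is 1.54 Å long (bond order 0.21), H4-C2 is 1.81 Å long (0.12), H1-N1 is 1.09 Å long (0.69), B4-H4 is 1.24 Å long (0.83).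

Where is the top? In the calculation, the transition state lies at 39% of the stretch of the path in which the bonds change, and judged by how far the bond changes have come, the transition state is early. The climb itself comes out as a barrier of 18.4 kcal/mol in electronic energy above the complex of the two partners at B3LYP-D3(BJ)/def2-SVP in the gas phase. On the same geometries, the second method gives a barrier of 22.2 kcal/mol in electronic energy above the complex of the two partners at ωB97M-V/def2-TZVP//B3LYP-D3(BJ)/def2-SVP in the gas phase.

How does each hydrogen stand at the top, judged by the bond it leaves and the bond it makes? For the hydrogen travelling between the two nitrogens, H1-N1 and H1-N9 are about equally far along at the transition state. For the hydrogen travelling from boron to carbon, B4-H4 and H4-C2 are about equally far along at the transition state.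

Where does each of the four bonds reach its midpoint? For the nitrogen pair, H1-N1 is half changed at 42% of the stretch of the path in which the bonds change, and H1-N9 is half changed at 42% of that stretch. For the boron and carbon pair, B4-H4 is half changed at 49% of that stretch, and H4-C2 is half changed at 51% of that stretch.

One more stop lies on the product side of the top. Look again at the same four distances, and at the energy. 50% into the stretch of the path in which the bonds change, the electronic energy at B3LYP-D3(BJ)/def2-SVP in the gas phase stands at 13.6 kcal/mol above the complex of the two partners; H1-N9 is 1.10 Å long (bond order 0.67), H4-C2 is 1.47 Å long (0.45), H1-N1 is 1.52 Å long (0.23), B4-H4 is 1.44 Å long (0.47).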